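`FC(F)(F)C(F)(F)[CH:10]=[CH2:8].N#Cc1cccc([C:5](=[O:9])[O:2][OH:4])c1>>FC(F)(F)C(F)(F)[C@H:10]1[CH2:8][O:4]1.N#Cc1cccc([C:5]([OH:9])=[O:2])c1`

`FC(F)(F)C(F)(F)[CH:10]=[CH2:8].CC(C)[C:5](=[O:9])[O:2][OH:4]>>FC(F)(F)C(F)(F)[C@@H:10]1[CH2:8][O:4]1.CC(C)[C:5]([OH:9])=[O:2]`

Each of the two reactions drawn here, read from left to right, is an epoxidation of an alkene by a peracid (the Prilezhaev reaction).

One swap separates the two: the group on C5 of the peracid is a 3-cyanophenyl ring in the 3-cyanophenyl member and an isopropyl group in the isopropyl member. On that ring, the cyano group stands meta to the carbon bonded to C5. The rest of these notes goes for both members.

The alkene is a terminal one: C8 is the methylene end, and C10 carries one hydrogen and a pentafluoroethyl group. In the peracid, C5 is double-bonded to O9 and single-bonded to O2, with O2 bonded to O4 and O4 to H4. O4 is the oxygen that ends up on the alkene: C8-O4 and C10-O4 form, while O4-O2 and O4-H4 break. H4 ends up on O9, where H4-O9 forms. In the same step, C8-C10 drops to a single bond, C5-O9 drops to a single bond, and O2-C5 rises to a double bond.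

Position of the swapped group: it is bonded to C5, and no atom joins or leaves C5. O2 and O9, the neighbours of C5, do carry bonds that break or form.

Products: an epoxide, a three-membered ring of two carbons and one oxygen, bearing the pentafluoroethyl group, and a carboxylic acid with O2 as its carbonyl oxygen and O9 as its hydroxyl oxygen, still carrying the group on C5. The members' epoxides are drawn as mirror images, but the hand drawn is arbitrary: each reaction gives both enantiomers.

Both kinds of energy are computed on one set of geometries, optimised at B3LYP-D3(BJ)/def2-SVP, with the harmonic frequencies from there; two barriers that lie 1.0 kcal/mol or less apart count as too close to call; all barriers here come from one level, B3LYP-D3(BJ)/def2-SVP, in the gas phase; either member's barrier starts from the separated molecules; a free energy here means 298.15 K and an ideal gas at 1 atm for every molecule; two freely moving molecules have become one body at the saddle point, which trades translation and rotation for vibration, and the free energy counts this trade where the electronic energy does not.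

In electronic energy the barrier is 15.7 kcal/mol for the 3-cyanophenyl member and 17.6 kcal/mol for the isopropyl member; between the two lies a gap of 1.9 kcal/mol, the 3-cyanophenyl member being the lower.

In free energy the calculation gives 27.2 kcal/mol for the 3-cyanophenyl member and 28.4 kcal/mol for the isopropyl member; the gap is 1.2 kcal/mol, and the lower barrier is the 3-cyanophenyl member's.

The change from electronic energy to free energy moves the 3-cyanophenyl member's barrier by +11.5 kcal/mol and the isopropyl member's by +10.8 kcal/mol: the gap (the isopropyl member's barrier less the 3-cyanophenyl member's) goes from +1.9 kcal/mol to +1.2 kcal/mol and so moves by 0.7 kcal/mol.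

For the 551 pairs counted in this class, which 404 reactions make up, a gap moves by 0.3 kcal/mol in the median where a barrier moves by 10.9 kcal/mol (sizes alone), and by 0.8 kcal/mol or less in eight pairs of ten; of the 390 pairs whose gap is called in electronic energy, the order in free energy is the same in 361, the reverse in none and too close to call in 29; this pair is one of those counted.

With a further pair of the class in view, take the gap in electronic energy as the estimate of the gap in free energy, usually to within 0.8 kcal/mol; against a gap's 0.3 kcal/mol, a barrier's own median move is 10.9 kcal/mol: twice as much or more; these numbers are on the change of the kind of energy alone, not on how true the harmonic treatment is.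

Here the gap moves by 0.7 kcal/mol, which is within the allowance of 0.8 kcal/mol; the order of the two holds, with the 3-cyanophenyl member the lower in electronic energy as in free energy.

How often such an estimate holds was counted on some computed cases of the class; for further cases it may hold less often.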